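`CC(C)S(=O)(=O)[N:8]=[S@:7](C)[CH2:5][CH3:2]`

The sulfur S7 of `[CH3:2][CH2:5][S@@:7](C)=[N:8]S(=O)(=O)C(C)C` carries a methyl group and an ethyl group, and a double bond joins it to N8, whose other partner is the sulfur of an isopropylsulfonyl group. The ethyl group is bound through its methylene carbon C5, and H2 is one of the three hydrogens on its methyl carbon C2. The reaction as drawn is `CC(C)S(=O)(=O)[N:8]=[S@:7](C)[CH2:5][CH3:2]>>[CH2:2]=[CH2:5].CC(C)S(=O)(=O)[NH:8][S:7]C`. The step drawn here, read from left to right, is a syn elimination of a sulfilimine over five centres, the nitrogen taking the beta hydrogen, giving an alkene and a sulfenamide.

H2 passes from C2 to N8: H2-C2 breaks and H2-N8 forms. C5-S7 breaks in the same step. C2-C5 rises to a double bond, and the two carbons leave as ethylene, `[CH2:2]=[CH2:5]`, with the four remaining hydrogens. In the other product, `C[S:7][NH:8]S(=O)(=O)C(C)C`, N8 bears the former H2, the sulfonyl group and S7, and the bond between that nitrogen and that sulfur is drawn single where the reactant has it double. S7 has two partners in this product, N8 and the methyl group. It is drawn as a stereocentre in the reactant and as none in the product.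

Every structure stays as optimised in the gas phase; a solvent model changes the energy alone; the zero of every barrier is the reactant at its lowest located minimum; every barrier here is an electronic energy at B3LYP-D3(BJ)/def2-SVP. In the gas phase this step's barrier is 25.2 kcal/mol; in a conductor-like polarizable continuum model of toluene it is 26.1 kcal/mol: the change of medium shifts the barrier by +0.9 kcal/mol. Across the 75 steps counted in this class, a median shift of +1.7 kcal/mol is found, and a span of +0.7 kcal/mol to +2.5 kcal/mol for eight of ten; this step, itself counted, lies within that span. Should a further step of the class come up, to get the barrier in the conductor-like model of toluene, add 1.7 kcal/mol to the one in the gas phase, the margin being 1.0 kcal/mol, the farthest that the span runs from its median; that margin is on the change of medium alone; with 1.0 kcal/mol of margin on 1.7 kcal/mol, eight cases of ten share the sign of the shift, while its size runs from +0.7 kcal/mol to +2.5 kcal/mol. With this step's own numbers the rule reads 25.2 kcal/mol plus 1.7 kcal/mol, or 26.9 kcal/mol; computed in the conductor-like model of toluene, the barrier is 26.1 kcal/mol, a distance of 0.8 kcal/mol, inside the margin; had nothing been added, 0.9 kcal/mol would lie between the two. This step's gas-phase barrier is better taken from ωB97M-V/def2-TZVP, which on the same geometries gives 34.3 kcal/mol.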